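Let us put both reactants on the board and read them as drawn. The hydroxy member is `C=[C:7]=[N:3][C:8](O)=[C:9](C)C` and the amino member is `C=[C:7]=[N:3][C:8](N)=[C:9](C)C`. In each we have a cumulated unit whose middle carbon is C7, doubly bonded to N3. N3 is singly bonded to C8, and C8 is doubly bonded to C9, which carries two methyl groups. The group that varies sits on C8. C8 itself gains and loses no neighbour, but it is bonded to C9 and to N3.

Now the products, `C=[C:7]1[N:3]=[C:8](O)[C:9]1(C)C` and `C=[C:7]1[N:3]=[C:8](N)[C:9]1(C)C`. The bond C9-C7 forms and closes a ring. C8-C9 drops to a single bond. C8-N3 rises to a double bond. N3-C7 drops to a single bond. The methylene end on C7 stays outside the ring in both products. At the saddle point the reacting atoms C7, N3, C8 and C9 form a ring of four atoms.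

What would we say with the structures alone? The forecaster pictured C9 as a nucleophilic carbon attacking the electrophilic C7. It reasoned that a lone-pair group on C8 would push electron density onto C9, and that it would also steady positive character growing at C8. The forecaster judged nitrogen to be the stronger lone-pair donor of the two. It argued that the amino group should conjugate more strongly with the new C8-N3 double bond in the product, and that the transition state would share in this. The forecaster thought that the ring and the two methyl groups would weigh equally in both members and cancel. It therefore expected the amino member to have the lower barrier, by a clear margin.

We need energies now, and a convention for them: the level is B3LYP-D3/TZVP in the gas phase and the energies are given in electronic energy, unless something else is named; a barrier is counted from the reactant as the data set optimised it on its own. The energies are the RGD1 data set's own, at B3LYP-D3/TZVP; the set assigned each saddle point to its reaction with a trained classifier and reports no path followed from any of them at a DFT level; bond orders and charges are ours, at B3LYP-D3(BJ)/def2-SVP on the data set's geometries. On which member comes out below: the blind forecast that the amino member would have the lower barrier holds: the barrier in electronic energy at B3LYP-D3/TZVP in the gas phase (above the reactant as the data set optimised it on its own) for the amino member, 33.5 kcal/mol, is lower than that for the hydroxy member, 39.5 kcal/mol. From one member to the other, the barrier in electronic energy at B3LYP-D3/TZVP in the gas phase (above the reactant as the data set optimised it on its own) of the hydroxy member lies 6.0 kcal/mol above that of the amino member. As for the size of that gap, the blind forecast of 2.5 kcal/mol for the gap by which the amino member would lie below the other, both barriers taken in electronic energy at B3LYP-D3/TZVP in the gas phase (above the reactant as the data set optimised it on its own), came out 3.5 kcal/mol too small.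

Next we look at each saddle point in turn. For charges and bond changes, the charges are IAO charges and the bond orders are of Wiberg's kind, in the IAO basis, at B3LYP-D3(BJ)/def2-SVP on the data set's geometries. In the calculation the transition state of the hydroxy member is central, while the transition state of the amino member is early. On the two atoms that join, the two members are about the same in the charge on C9 and the charge on C7, all at the transition state. That leaves the product side of the step, where the reaction energy in electronic energy at B3LYP-D3/TZVP in the gas phase (between the molecules of the two sides, each as the data set optimised it on its own) for the hydroxy member, -3.8 kcal/mol, is higher than that for the amino member, -6.2 kcal/mol.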